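In `CC(C)(C)O[C:7](=[CH2:1])[CH2:2][O:3][S@:6](C)=O>>CC(C)(C)O[C:7]([CH2:1][S@@:6](C)(=O)=[O:3])=[CH2:2]`, a tert-butoxy group sits on C7, the methylene carbons C1 and C2 are its two carbon neighbours, and S6 carries a methyl group and a doubly bonded oxygen. The step drawn here, read from left to right, is a [2,3] rearrangement of an allyl sulfinate to an allyl sulfone.

The molecule on the left is a methyl sulfinate ester: C2 is joined to O3, O3 is joined to S6, and C1 is the methylene end of the double bond C1-C7. As drawn, S6 is a stereocentre in this molecule, with the methyl group, O3, the doubly bonded oxygen and a lone pair around it. The five atoms C1, C7, C2, O3 and S6 make an open chain, with C1 and S6 at its two ends. The molecule on the right is a methyl sulfone: S6 carries the methyl group, C1 and two doubly bonded oxygens, and C2 is now the methylene end of the double bond. On the product side, C1-S6 is the new bond, joining the two ends of the chain, and C2-O3 breaks. C7-C2 rises to a double bond, C1-C7 drops to a single bond, and O3-S6 rises to a double bond. With two doubly bonded oxygens on it, S6 is no stereocentre in the plain drawing of the sulfone.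

The two levels differ in how the energy is computed, not in the structures: the geometries are those of B3LYP-D3(BJ)/def2-SVP; the energies are electronic, in the gas phase; reaction energies are differences between the reactant and the product, each at its lowest located minimum. The reaction energy of this step is 4.6 kcal/mol at B3LYP-D3(BJ)/def2-SVP, -11.1 kcal/mol at B3LYP-D3(BJ)/def2-TZVP: a shift of -15.7 kcal/mol; the two levels give the reaction energy opposite signs. Within the class, over 97 counted steps, the median shift is -14.5 kcal/mol and eight of ten fall between -15.4 kcal/mol and -13.2 kcal/mol; this step, one of those counted, lies under that span. Given a further step of the class, the estimate of the reaction energy at B3LYP-D3(BJ)/def2-TZVP is the value at B3LYP-D3(BJ)/def2-SVP less 14.5 kcal/mol, give or take 1.3 kcal/mol, as far as that span reaches from the median; what the margin covers is the shift's spread among the counted steps, not the error of either level. This step by the rule: 4.6 kcal/mol less 14.5 kcal/mol comes to -9.9 kcal/mol; at B3LYP-D3(BJ)/def2-TZVP the calculation gives -11.1 kcal/mol; the two values lie 1.2 kcal/mol apart, inside the margin; since the margin is the span's longer side, a step beyond the end nearer the median can still lie inside it.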